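I start with what I have. At the reactant end there are two molecules, with every bond as drawn. One is the azomethine imine `C=[N+](C)[N-]C(C)=O`. The other is the alkene `C=CNC(C)=O`. I want the labels in front of me, so I write them out: `CC(=O)[N-:8][N+:6](C)=[CH2:3]` and `CC(=O)N[CH:2]=[CH2:7]`.

I take the azomethine imine. C3 is a methylene end, double-bonded to N6. N6 carries a methyl group and a formal positive charge. N8 is bonded to N6 and carries an acetyl group and a formal negative charge. The chain to keep in mind runs C3, N6, N8. That much is fixed.

Then the alkene. C2 and C7 share the double bond. C2 bears the amide nitrogen with its acetyl group. C7 is a bare methylene end.

The step drawn here, read from left to right, is a 1,3-dipolar cycloaddition of an azomethine imine to an alkene.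

Now the product, `CC(=O)N[C@H:2]1[CH2:3][N:6](C)[N:8](C(C)=O)[CH2:7]1`. It has a five-membered ring. I walk round it: C2, C3, N6, N8, C7, and back to C2. N6 keeps its methyl group. N8 keeps its acetyl group. The amide nitrogen stays on C2, outside the ring. The formal charges on N6 and N8 are gone in the drawn product.

That tells me what has to change. C3 binds C2, a new bond. N8 binds C7, a new bond. So two bonds form. C3-N6 drops to a single bond. C2-C7 drops to a single bond. I commit to that list.

What is still open? I write the questions down. How high is the climb? Where on the path does the transition state lie? Does the path run in one stage? Do the two new bonds change together or one after the other?

I fix my terms. Bond orders are Wiberg bond orders in the IAO basis. Barriers are counted from the complex of the two partners; unless something else is named they are given in electronic energy, in the gas phase, at B3LYP-D3(BJ)/def2-SVP.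

I watch two gaps, C3 to C2 and N8 to C7. At 24% of the stretch of the path in which the bonds change the electronic energy at B3LYP-D3(BJ)/def2-SVP in the gas phase is 14.1 kcal/mol above the complex of the two partners, with C3-C2 at 2.59 Å (bond order 0.10), N8-C7 at 2.46 Å (0.12).

Next I look for the top of the climb. The saddle point on this path has the exo shape. The transition state comes at 50% of the stretch of the path in which the bonds change, and judged by how far the bond changes have come, the transition state is early.

Now the height. The calculation finds a barrier in electronic energy above the complex of the two partners at B3LYP-D3(BJ)/def2-SVP in the gas phase that comes to 18.9 kcal/mol. Beside it stands a barrier in electronic energy above the complex of the two partners at ωB97M-V/def2-TZVP//B3LYP-D3(BJ)/def2-SVP in the gas phase that comes to 20.6 kcal/mol.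

I turn to the profile as a whole. The path runs in one stage.

That leaves the two new bonds, each taken on its own. C3-C2 is half changed at 58% of the stretch of the path in which the bonds change, and N8-C7 is half changed at 61% of that stretch.

I move on along the path and look at the same two gaps once more. At 99% of the stretch of the path in which the bonds change the electronic energy at B3LYP-D3(BJ)/def2-SVP in the gas phase is 16.3 kcal/mol below the complex of the two partners, with C3-C2 at 1.59 Å (bond order 0.94), N8-C7 at 1.61 Å (0.91). At 99% of that stretch the path is not yet at its end: the energy there lies 11.8 kcal/mol above the minimum at the product end of the path. The calculation gives a reaction energy in electronic energy between the minima at the two ends of the path at B3LYP-D3(BJ)/def2-SVP in the gas phase that comes to -28.1 kcal/mol.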